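Here is the step as drawn, and you begin with what sits on its reacting atoms: `O=[C:6]1[CH2:1][C@@H:9](c2cccc(Cl)c2)[O:4]1>>O=[C:6]=[O:4].Clc1cccc([CH:9]=[CH2:1])c1`. As drawn, from left to right, this step is a loss of carbon dioxide from a beta-lactone ([2+2] cycloreversion to an alkene).

What do you have on the left? You have a four-membered ring made of C1, C9, O4 and C6. C6 is a carbonyl carbon: it carries an exocyclic oxygen by a double bond and is also bonded to the ring oxygen O4 and to C1. C1 is a methylene group that links C6 to C9. And what sits on C9? It carries one hydrogen and an aryl ring with a chlorine atom meta to the point of attachment, and it is a stereocentre, drawn with one defined configuration.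

What stands on the right? There are two separate molecules. One is carbon dioxide, with O4 and the exocyclic oxygen each doubly bonded to C6. The other is an alkene, a vinyl group on the chlorinated aryl ring, with C1 as its terminal methylene and C9 as the carbon attached to the ring.

Which bonds are gone? C1-C6 breaks and C9-O4 breaks, and these are opposite sides of the ring. What is new? C1-C9 rises to a double bond, and O4-C6 rises to a double bond.

The two levels differ in how the energy is computed, not in the structures: the geometries are those of B3LYP-D3(BJ)/def2-SVP; electronic energies in the gas phase are used throughout; reaction energies are differences between the separate, relaxed molecules of the two sides. For this step the calculation gives a reaction energy of -11.6 kcal/mol at B3LYP-D3(BJ)/def2-SVP and of -9.9 kcal/mol at ωB97M-V/def2-TZVP: the reaction energy shifts by +1.7 kcal/mol. Over 172 counted steps of this class, the same change of level shifts the reaction energy by +1.2 kcal/mol in the median, by +0.3 kcal/mol to +1.7 kcal/mol in eight of ten; this step is among those counted and lies at the upper end of that span. On a further step of the class, add 1.2 kcal/mol to the value at B3LYP-D3(BJ)/def2-SVP, and the result estimates that step's reaction energy at ωB97M-V/def2-TZVP, usually to within 0.9 kcal/mol (how far that span reaches from its median); it is the shift's spread that the margin measures: how near either level comes to the true value is another matter. For this step the rule yields -11.6 kcal/mol plus 1.2 kcal/mol, that is -10.4 kcal/mol, where ωB97M-V/def2-TZVP gives -9.9 kcal/mol, 0.5 kcal/mol away, inside the margin.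

How often such an estimate holds was counted on some computed cases of the class; for further cases it may hold less often.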